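`C[Si](C)(C)OC[C@:6]1([Cl:2])[N:8]=[N:1]1`

The drawn molecule holds a three-membered ring of one carbon and two nitrogens, with a double bond between the nitrogens. The ring carbon, C6, carries a chlorine atom and a methylene carbon. That methylene carbon leads through an oxygen to a silicon atom bearing three methyl groups. The step as drawn is `C[Si](C)(C)OC[C@:6]1([Cl:2])[N:8]=[N:1]1>>C[Si](C)(C)OC[C:6][Cl:2].[N:8]#[N:1]`. The step drawn here, read from left to right, is a loss of dinitrogen from a diazirine to a carbene. Two bonds break, C6-N8 and C6-N1, and N8-N1 ends as the triple bond of dinitrogen. On the product side, C6 holds the chlorine atom and the methylene carbon, and neither nitrogen. The oxygen and the silicon stand outside the bonds drawn as changing.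

How high is the saddle point between these two ends? And how does the quoted height depend on the kind of energy and on the point from which the count begins? One saddle point stands behind every figure that comes next.

Throughout, energies are given in electronic energy at ωB97M-V/def2-TZVP//B3LYP-D3(BJ)/def2-SVP in the gas phase, unless something else is named, and a barrier is counted from the reactant at its lowest located minimum. For this step the calculation arrives at a barrier of 33.4 kcal/mol in electronic energy above the reactant at its lowest located minimum at ωB97M-V/def2-TZVP//B3LYP-D3(BJ)/def2-SVP in the gas phase.

Zero-point energy is the energy of vibration that a molecule retains even in its ground state. With that term included, the step shows a barrier of 31.0 kcal/mol in electronic energy with zero-point energy above the reactant at its lowest located minimum at ωB97M-V/def2-TZVP//B3LYP-D3(BJ)/def2-SVP in the gas phase. The next kind of energy brings a barrier of 31.3 kcal/mol in enthalpy above the reactant at its lowest located minimum at ωB97M-V/def2-TZVP//B3LYP-D3(BJ)/def2-SVP in the gas phase. Passing on to free energy, the saddle point stands at a barrier of 30.9 kcal/mol in free energy (harmonic, 1 atm) above the reactant at its lowest located minimum at ωB97M-V/def2-TZVP//B3LYP-D3(BJ)/def2-SVP in the gas phase. The treatment of the low modes is the next choice, and with it the step has a barrier of 30.7 kcal/mol in free energy (low modes after Grimme, 1 atm) above the reactant at its lowest located minimum at ωB97M-V/def2-TZVP//B3LYP-D3(BJ)/def2-SVP in the gas phase. The standard state remains. Here the computed values are a barrier of 30.9 kcal/mol in free energy (harmonic, 1 M) above the reactant at its lowest located minimum at ωB97M-V/def2-TZVP//B3LYP-D3(BJ)/def2-SVP in the gas phase and a barrier of 30.7 kcal/mol in free energy (low modes after Grimme, 1 M) above the reactant at its lowest located minimum at ωB97M-V/def2-TZVP//B3LYP-D3(BJ)/def2-SVP in the gas phase.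

Where does the count begin? The figures so far start from the reactant at its lowest located minimum. The minimum at the reactant end of the path is a starting point of its own. Counted from there, the step has a barrier of 33.4 kcal/mol in electronic energy above the minimum at the reactant end of the path at ωB97M-V/def2-TZVP//B3LYP-D3(BJ)/def2-SVP in the gas phase.

Beyond the saddle point, the path leads to the carbene `C[Si](C)(C)OC[C]Cl` and to dinitrogen, `N#N`. The calculation yields a 9.9 kcal/mol reaction energy in electronic energy between the minima at the two ends of the path at B3LYP-D3(BJ)/def2-SVP in the gas phase. The step shows a 4.8 kcal/mol reaction energy in electronic energy between the minima at the two ends of the path at ωB97M-V/def2-TZVP//B3LYP-D3(BJ)/def2-SVP in the gas phase.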